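`C[S:9]C1CC1.Fc1ccc([C:6](=[O:4])[O:7][OH:8])cc1`

Start with the sulfur: S9 carries a methyl group and a cyclopropyl group. Now look at its partner. A benzene ring has a fluorine para to the ring position that bears C6. C6 holds the doubly bonded O4 and the singly bonded O7, O7 is bonded to O8, and O8 to H8. Here is the step: `C[S:9]C1CC1.Fc1ccc([C:6](=[O:4])[O:7][OH:8])cc1>>C[S@:9](C1CC1)=[O:8].Fc1ccc([C:6]([OH:4])=[O:7])cc1`. The step drawn here, read from left to right, is an oxidation of a sulfide or thiophene at sulfur by a peracid.

Which bonds must change? S9-O8 forms, O8-O7 breaks, O8-H8 breaks and H8-O4 forms. What would you expect from these structures? The forecaster reasoned that the weak oxygen-oxygen bond was primed to break. It expected the proton shift and the forming sulfur-oxygen bond to compensate for that cleavage, so the barrier should be moderate. The forecaster expected a strongly downhill step. The forecaster reasoned that a very weak oxygen-oxygen bond would give way to a strong and polar sulfur-oxygen bond.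

Before we go on, one convention: the level is ωB97M-V/def2-TZVP//B3LYP-D3(BJ)/def2-SVP in the gas phase and the energies are given in electronic energy, unless something else is named; a barrier is counted from the separated molecules. How high is the barrier, then? The calculation gives a barrier of 12.3 kcal/mol in electronic energy above the separated molecules at ωB97M-V/def2-TZVP//B3LYP-D3(BJ)/def2-SVP in the gas phase. The blind forecast of 13.0 kcal/mol for the barrier in electronic energy above the separated molecules at ωB97M-V/def2-TZVP//B3LYP-D3(BJ)/def2-SVP in the gas phase was 0.7 kcal/mol too high, which counts as a hit.

But which energy do you mean? Zero-point energy is the vibrational energy that a molecule keeps even in its lowest state. With it included, the saddle point stands at a barrier of 12.4 kcal/mol in electronic energy with zero-point energy above the separated molecules at ωB97M-V/def2-TZVP//B3LYP-D3(BJ)/def2-SVP in the gas phase. And enthalpy? Here you find a barrier of 12.4 kcal/mol in enthalpy above the separated molecules at ωB97M-V/def2-TZVP//B3LYP-D3(BJ)/def2-SVP in the gas phase. Next comes free energy, with a barrier of 24.1 kcal/mol in free energy (harmonic, 1 atm) above the separated molecules at ωB97M-V/def2-TZVP//B3LYP-D3(BJ)/def2-SVP in the gas phase. Treat the low modes after Grimme and you get a barrier of 25.5 kcal/mol in free energy (low modes after Grimme, 1 atm) above the separated molecules at ωB97M-V/def2-TZVP//B3LYP-D3(BJ)/def2-SVP in the gas phase. What does the standard state do? The harmonic treatment now gives a barrier of 22.2 kcal/mol in free energy (harmonic, 1 M) above the separated molecules at ωB97M-V/def2-TZVP//B3LYP-D3(BJ)/def2-SVP in the gas phase. The low-mode treatment gives a barrier of 23.7 kcal/mol in free energy (low modes after Grimme, 1 M) above the separated molecules at ωB97M-V/def2-TZVP//B3LYP-D3(BJ)/def2-SVP in the gas phase.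

Where else can the count start? You can start from the complex of the two partners. Counted from the complex of the two partners the barrier in electronic energy at B3LYP-D3(BJ)/def2-SVP in the gas phase is 10.2 kcal/mol higher than counted from the separated molecules. Keep basis-set superposition in mind: with a double-zeta basis, partners that sit close use each other's basis functions, so the complex and the saddle point both come out a few kcal/mol too low relative to the separated molecules. Now take the minimum at the reactant end of the path as your zero. The calculation then has a barrier of 18.3 kcal/mol in electronic energy above the complex of the two partners at ωB97M-V/def2-TZVP//B3LYP-D3(BJ)/def2-SVP in the gas phase. The same zero gives a barrier of 18.5 kcal/mol in free energy (low modes after Grimme, 1 atm) above the complex of the two partners at ωB97M-V/def2-TZVP//B3LYP-D3(BJ)/def2-SVP in the gas phase.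

And where does the step lead? The two sides differ by a reaction energy of -46.1 kcal/mol in electronic energy between the separate, relaxed molecules of the two sides at ωB97M-V/def2-TZVP//B3LYP-D3(BJ)/def2-SVP in the gas phase. The blind forecast of -62.0 kcal/mol for the reaction energy in electronic energy between the separate, relaxed molecules of the two sides at ωB97M-V/def2-TZVP//B3LYP-D3(BJ)/def2-SVP in the gas phase was 15.9 kcal/mol too low. The path shows a reaction energy of -54.7 kcal/mol in electronic energy between the minima at the two ends of the path at ωB97M-V/def2-TZVP//B3LYP-D3(BJ)/def2-SVP in the gas phase. Its ends also carry a reaction energy of -44.6 kcal/mol in electronic energy between the minima at the two ends of the path at B3LYP-D3(BJ)/def2-SVP in the gas phase.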